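Note to self: start from the drawing, with what sits at the reacting atoms: `CCOc1cc[c:9]([O:5]/[C:4](C(F)(F)F)=[N:1]/C)cc1>>CCOc1cc[c:9]([N:1](C)[C:4](C(F)(F)F)=[O:5])cc1`. The step drawn here, read from left to right, is a Chapman rearrangement. The left-hand molecule is an aryl imidate and the right-hand one an amide, and the two are isomers, one molecule on each side of the arrow. C4 is the imidate carbon: it carries a trifluoromethyl group, a single bond to O5 and a double bond to N1. N1 bears a methyl group and has C4 as its other neighbour. O5 links C4 to C9, a carbon of the benzene ring. C9 has two ring carbons as neighbours, each with a hydrogen, and the ring carbon para to C9 bears an ethoxy group. In the reactant the atoms C9, O5, C4 and N1 form an open chain of four, and the new bond joins its two ends. C9-N1 forms and C9-O5 breaks. O5-C4 rises to a double bond, and C4-N1 drops to a single bond. In the amide, N1 holds three carbons, namely the methyl carbon, C9 and C4, and O5 is a carbonyl oxygen bonded to C4 alone. Every barrier is taken from the reactant at its lowest located minimum; every structure stays as optimised in the gas phase; a solvent model changes the energy alone; one level serves throughout, B3LYP-D3(BJ)/def2-SVP, and the energies are electronic. For this step the calculation gives a barrier of 45.8 kcal/mol in the gas phase and of 44.8 kcal/mol in a conductor-like polarizable continuum model of toluene, and the shift is -1.0 kcal/mol. With 151 steps of this class counted, eight of ten shifts lie from -1.9 kcal/mol to -0.6 kcal/mol, around a median of -1.1 kcal/mol; this step is one of the counted; it lies within that span. When a further step of the class is taken up, the estimate of the barrier in the conductor-like model of toluene is the value in the gas phase less 1.1 kcal/mol, in most cases within 0.8 kcal/mol, the farthest that the span runs from its median; such a margin leaves the continuum model's own error aside; the margin of this class is larger than half of its median shift (0.8 kcal/mol against 1.1 kcal/mol): in eight of ten counted steps the barrier shifts the same way, by -1.9 kcal/mol at one end and -0.6 kcal/mol at the other. Carried out on this step, the rule gives 45.8 kcal/mol less 1.1 kcal/mol, that is 44.7 kcal/mol, while the conductor-like model of toluene gives 44.8 kcal/mol, a distance of 0.1 kcal/mol, inside the margin; had nothing been taken off, 1.0 kcal/mol would lie between the two.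

How often such an estimate holds was counted on some computed cases of the class; for further cases it may hold less often.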